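Question: which bonds change in this step, and what margin belongs on the computed barrier of a further step of its class?

As drawn in `CCOc1cccc([C:3]#[N+:2][S-:6])c1.Br[C:1]#[CH:4]>>CCOc1cccc(-[c:3]2[n:2][s:6][c:1](Br)[cH:4]2)c1`, C3 carries a benzene ring, N2 stands between C3 and S6, C1 carries bromine and C4 carries hydrogen. As drawn, from left to right, this step is a 1,3-dipolar cycloaddition of a nitrile sulfide to an alkyne.

One reactant, `CCOc1cccc([C:3]#[N+:2][S-:6])c1`, has C3 triple-bonded to N2, with a formal positive charge on N2 and a formal negative charge on S6. S6 is the terminal atom of this molecule, bonded to N2 alone. The benzene ring on C3 bears an ethoxy group in the meta position. The other reactant, `[CH:4]#[C:1]Br`, is bromoacetylene, a two-carbon alkyne with C1 and C4 joined by the triple bond. The product `CCOc1cccc(-[c:3]2[cH:4][c:1](Br)[s:6][n:2]2)c1` has a five-membered ring of one sulfur, one nitrogen and three carbons, and it is drawn with no formal charges. Two bonds form: C3-C4 joins the carbon bearing the benzene ring to the carbon bearing hydrogen, and S6-C1 joins the sulfur to the carbon bearing bromine. C3-N2 and C4-C1, each drawn triple among the reactants, are drawn as bonds of the ring in the product.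

A solvent model enters by single points alone, on the geometries optimised in the gas phase; as its zero a barrier has the separated molecules; one level serves throughout, B3LYP-D3(BJ)/def2-SVP, and the energies are electronic. In the gas phase this step's barrier is 8.8 kcal/mol; in a conductor-like polarizable continuum model of acetonitrile it is 10.9 kcal/mol: a change of +2.1 kcal/mol. With 413 steps of this class counted, this change of medium moves the barrier by +2.5 kcal/mol in the median; +1.9 kcal/mol to +3.8 kcal/mol covers eight of ten steps; this step is one of the counted; it lies within that span. For a further step that belongs to this class, the estimate of the barrier in the conductor-like model of acetonitrile is the value in the gas phase plus 2.5 kcal/mol, the margin being 1.3 kcal/mol (so far does the span reach from its median); the margin is as wide as the shift scatters in the class and says nothing of a model's accuracy; more than half of the median shift is margin here (1.3 kcal/mol of 2.5 kcal/mol): the direction carries to a further step, the size much less so. On the present step 8.8 kcal/mol plus 2.5 kcal/mol comes out at 11.3 kcal/mol, beside 10.9 kcal/mol computed in the conductor-like model of acetonitrile, a distance of 0.4 kcal/mol, inside the margin; with nothing added the gap would be 2.1 kcal/mol.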